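`CO[CH2:9][C@H:3](C)[O:4][C:1](SC)=[S:5]`

The ring of atoms in which the bonds change has six members at the saddle point, H9, S5, C1, O4, C3 and C9, in the reaction drawn as `CO[CH2:9][C@H:3](C)[O:4][C:1](SC)=[S:5]>>CO/[CH:9]=[CH:3]/C.CS[C:1](=[O:4])[SH:5]`. As drawn, from left to right, this step is a Chugaev elimination.

The reactant, `CO[CH2:9][C@H:3](C)[O:4][C:1](=[S:5])SC`, is one molecule built on a chain of three carbons. C9 is the methylene end of that chain; it bears a methoxy group and two hydrogens, and H9 is the hydrogen that reacts. Its neighbour C3 is a stereocentre bearing a methyl group, a hydrogen and O4. O4 links C3 to C1, the central carbon of a dithiocarbonate group. Besides O4, C1 carries S5, drawn as a thione sulfur, and another sulfur that bears a methyl group. This methylthio group takes no part in the bond changes as drawn.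

Comparing the two sides of the reaction, two bonds break, H9-C9 and C3-O4, and one forms, H9-S5. The chain of three carbons leaves as `C/[CH:3]=[CH:9]/OC`, where C9-C3 rises to a double bond. C9 now bears the methoxy group and one hydrogen, C3 bears the methyl group and one hydrogen, and these two groups are drawn trans across the new double bond. The stereocentre at C3 is gone. The remaining atoms make up `CS[C:1](=[O:4])[SH:5]`: O4-C1 rises to a double bond, C1-S5 drops to a single bond, and S5 now bears the former H9 as a thiol sulfur.

Counted from the reactant at its lowest located minimum; in this class one molecule passes through the saddle point; all at B3LYP-D3(BJ)/def2-SVP in the gas phase, the geometries and harmonic frequencies too. The energy that vibrations keep at absolute zero, the zero-point energy, differs between starting point and saddle point: that difference is added. In electronic energy 35.4 kcal/mol, with zero-point energy 30.8 kcal/mol: this reaction's correction comes to -4.6 kcal/mol. 109 reactions counted for the class: a median correction of -4.5 kcal/mol, four in five between -5.2 kcal/mol and -3.6 kcal/mol. For a further reaction of the class: its electronic barrier less 4.5 kcal/mol, margin 0.9 kcal/mol: enough in at least four of five counted reactions. What the median correction gives here, 30.9 kcal/mol, misses the computed 30.8 kcal/mol by 0.1 kcal/mol: inside the margin.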